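Question: what does "the barrier" of the cycloaddition `Cl[C:4]1=[CH:5][CH:6]=[CH:2]C1.O=C/[CH:9]=[CH:1]/Cl>>O=C[C@@H:9]1[C@H:2]2C[C@:4](Cl)([CH:5]=[CH:6]2)[C@H:1]1Cl` mean, and which numbers can rightly carry that name?

Begin with the groups around the reacting atoms. In the diene `Cl[C:4]1=[CH:5][CH:6]=[CH:2]C1`, a ring of five atoms, C4 carries a chlorine atom and C2 carries a hydrogen atom; each of the two is also joined to the ring's methylene group. In the other reactant `O=C/[CH:9]=[CH:1]/Cl`, C1 carries a chlorine atom and C9 carries the aldehyde group. Two bonds form: C4-C1 closes between the two chlorine-bearing carbons, and C2-C9 closes on the aldehyde side. Inside the diene, C5-C6 rises to a double bond, while C4-C5 drops to a single bond, C6-C2 drops to a single bond, and in the second reactant C1-C9 drops to a single bond. At the transition state the reacting atoms form a ring of six atoms, endo, with the diene s-cis.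

How high is the saddle point, from which starting point is the height counted, and what do other levels give on the same geometries?

A convention comes before any energy: barriers are counted from the separated molecules; unless something else is named they are given in electronic energy, in the gas phase, at ωB97M-V/def2-TZVP//B3LYP-D3(BJ)/def2-SVP. Under that convention the computed result is a barrier of 15.2 kcal/mol in electronic energy above the separated molecules at ωB97M-V/def2-TZVP//B3LYP-D3(BJ)/def2-SVP in the gas phase.

Now the starting point of the count. The two partners can meet in a complex on their way to the saddle point, and the calculation finds a barrier of 20.1 kcal/mol in electronic energy above the complex of the two partners at ωB97M-V/def2-TZVP//B3LYP-D3(BJ)/def2-SVP in the gas phase. How far apart do the two zeros lie at the level of the geometry itself? There, counted from the complex of the two partners the barrier in electronic energy at B3LYP-D3(BJ)/def2-SVP in the gas phase is 7.8 kcal/mol higher than counted from the separated molecules. One caution: in a basis of this size each partner borrows the other's basis functions once the two are close, which lowers the complex and the transition state by a few kcal/mol against the separated molecules (basis-set superposition).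

Now the level of theory. Side by side, with the saddle point and the minima on both sides kept as optimised at B3LYP-D3(BJ)/def2-SVP, the barrier in electronic energy above the separated molecules in the gas phase comes to 8.8 kcal/mol at B3LYP-D3(BJ)/def2-SVP, 11.7 kcal/mol at M06-2X/6-311+G(d,p), 11.1 kcal/mol at M06-2X/6-31G(d) and 15.2 kcal/mol at ωB97M-V/def2-TZVP. For the first of the two shifts, set against B3LYP-D3(BJ)/def2-SVP, M06-2X/6-311+G(d,p)//B3LYP-D3(BJ)/def2-SVP raises the barrier, counted from the separated molecules, by 2.9 kcal/mol, both in electronic energy in the gas phase. For the other basis, set against B3LYP-D3(BJ)/def2-SVP, M06-2X/6-31G(d)//B3LYP-D3(BJ)/def2-SVP raises the barrier, counted from the separated molecules, by 2.3 kcal/mol, both in electronic energy in the gas phase.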